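Start with what sits around the reacting atoms. The diene `[CH2:7]=[CH:1][C:9](=[CH2:4])F` carries a fluorine on C9, an inner carbon, while its two ends, C4 and C7, are plain methylene groups. The aldehyde `[O:6]=[CH:8]C1CC1` has a cyclopropyl ring on the carbonyl carbon C8, and O6 is the carbonyl oxygen. To reach `F[C:9]1=[CH:1][CH2:7][O:6][C@H:8](C2CC2)[CH2:4]1`, C4-C8 forms and C7-O6 forms. C4-C9 drops to a single bond, C1-C7 drops to a single bond, C8-O6 drops to a single bond, and C9-C1 rises to a double bond. The product is a ring of six atoms with one oxygen in it. The reacting atoms close a ring of six atoms at the exo transition state.

From the structures alone, the forecaster reasoned that the carbonyl group is unactivated and that the cyclopropyl group would do nothing to activate it. It reasoned that the fluorine would pull and push electrons in about equal measure, so the diene should stay an ordinary partner. The barrier was therefore expected to lie somewhat above that of a plain diene with an activated carbonyl. For the reaction energy, the forecaster argued that a strong carbon-oxygen double bond would be traded for two single bonds, so the ring closure should release energy, though less than an all-carbon case would.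

Now the energies, with their convention: barriers are counted from the separated molecules; unless something else is named they are given in electronic energy, in the gas phase, at ωB97M-V/def2-TZVP//B3LYP-D3(BJ)/def2-SVP. For this saddle point the calculation gives a 28.6 kcal/mol barrier in electronic energy above the separated molecules at ωB97M-V/def2-TZVP//B3LYP-D3(BJ)/def2-SVP in the gas phase. On the height of the climb, the blind forecast of 26.0 kcal/mol for the barrier in electronic energy above the separated molecules at ωB97M-V/def2-TZVP//B3LYP-D3(BJ)/def2-SVP in the gas phase lies 2.6 kcal/mol under the calculated value. Across the whole step the product side comes with a reaction energy in electronic energy between the separate, relaxed molecules of the two sides at ωB97M-V/def2-TZVP//B3LYP-D3(BJ)/def2-SVP in the gas phase that comes to -24.5 kcal/mol. The blind forecast of -21.0 kcal/mol for the reaction energy in electronic energy between the separate, relaxed molecules of the two sides at ωB97M-V/def2-TZVP//B3LYP-D3(BJ)/def2-SVP in the gas phase lies 3.5 kcal/mol over the calculated value.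

The same saddle point carries other numbers too: with the saddle point and the minima on both sides kept as optimised at B3LYP-D3(BJ)/def2-SVP, the barrier in electronic energy above the separated molecules in the gas phase comes to 24.2 kcal/mol at B3LYP-D3(BJ)/def2-SVP, 23.6 kcal/mol at B3LYP-D3(BJ)/6-31G(d), 27.1 kcal/mol at B3LYP-D3(BJ)/def2-TZVP, 23.7 kcal/mol at PBE0-D3(BJ)/def2-TZVP and 28.6 kcal/mol at ωB97M-V/def2-TZVP. Taking the shifts one by one, set against B3LYP-D3(BJ)/def2-SVP, B3LYP-D3(BJ)/def2-TZVP//B3LYP-D3(BJ)/def2-SVP raises the barrier, counted from the separated molecules, by 2.8 kcal/mol, both in electronic energy in the gas phase. With the other small basis, set against B3LYP-D3(BJ)/def2-SVP, B3LYP-D3(BJ)/6-31G(d)//B3LYP-D3(BJ)/def2-SVP moves the barrier, counted from the separated molecules, by 0.6 kcal/mol, which counts as about the same, both in electronic energy in the gas phase. For the second functional, set against B3LYP-D3(BJ)/def2-SVP, PBE0-D3(BJ)/def2-TZVP//B3LYP-D3(BJ)/def2-SVP moves the barrier, counted from the separated molecules, by 0.6 kcal/mol, which counts as about the same, both in electronic energy in the gas phase.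

Solvent models come last. For the polar medium, going from the gas phase to the SMD (solvation model based on density) continuum model of acetonitrile at B3LYP-D3(BJ)/def2-SVP, in electronic energy, moves the barrier, counted from the separated molecules, by 0.0 kcal/mol, which counts as about the same. For the other one, going from the gas phase to the SMD (solvation model based on density) continuum model of toluene at B3LYP-D3(BJ)/def2-SVP, in electronic energy, moves the barrier, counted from the separated molecules, by 0.2 kcal/mol, which counts as about the same.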